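Two bonds have to be made and two broken in `[H]/[N:7]=[CH:5]\O.C=[C:3]1C[CH:6]1[NH2:8]>>[H]/[N:8]=[CH:6]\C[C:3](=C)[CH:5](O)[NH2:7]`: C5-C3 and N7-H8 form, C3-C6 and N8-H8 break. In the same step C6-N8 rises to a double bond and C5-N7 drops to a single bond.

What do the structures say about these atoms? C3 and C6 are neighbours in the three-membered ring, C3 carrying the exocyclic methylene group and C6 the amino group with N8. C5 is the carbon of the other molecule, bonded to the hydroxyl oxygen and to N7. C3-C6 breaks, so the ring opens, and H8 passes from N8 to N7. The product is an open chain: C3 keeps its methylene group and is bonded to C5, which bears the hydroxyl group and the amino group. The former ring methylene carbon links C3 to C6, and C6 ends the chain with its double bond to N8.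

Where do the structures of the calculation come from? The saddle point and the minima on both sides were optimised at B3LYP-D3(BJ)/def2-SVP in the gas phase. At the saddle point the reacting atoms form a ring of six atoms. Every other level in the following paragraphs is a single point on those optimised structures.

How high is the barrier at the level of the geometry? Energies are given in electronic energy at B3LYP-D3(BJ)/def2-SVP in the gas phase, unless something else is named, and a barrier is counted from the separated molecules. The calculation gives the step a 37.0 kcal/mol barrier in electronic energy above the separated molecules at B3LYP-D3(BJ)/def2-SVP in the gas phase.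

What do the other levels give for this saddle point? A first single point assigns the step a 42.9 kcal/mol barrier in electronic energy above the separated molecules at B3LYP/def2-SVP//B3LYP-D3(BJ)/def2-SVP in the gas phase. A second computes a 48.0 kcal/mol barrier in electronic energy above the separated molecules at M06-2X/def2-TZVP//B3LYP-D3(BJ)/def2-SVP in the gas phase. A third assigns the step a 47.8 kcal/mol barrier in electronic energy above the separated molecules at ωB97M-V/def2-TZVP//B3LYP-D3(BJ)/def2-SVP in the gas phase.

How far does each of these numbers lie from the one at the level of the geometry? Taking the levels in the same order, going from B3LYP-D3(BJ)/def2-SVP to B3LYP/def2-SVP//B3LYP-D3(BJ)/def2-SVP, in electronic energy in the gas phase, raises the barrier, counted from the separated molecules, by 5.9 kcal/mol. Next, going from B3LYP-D3(BJ)/def2-SVP to M06-2X/def2-TZVP//B3LYP-D3(BJ)/def2-SVP, in electronic energy in the gas phase, raises the barrier, counted from the separated molecules, by 11.0 kcal/mol. Finally, going from B3LYP-D3(BJ)/def2-SVP to ωB97M-V/def2-TZVP//B3LYP-D3(BJ)/def2-SVP, in electronic energy in the gas phase, raises the barrier, counted from the separated molecules, by 10.8 kcal/mol.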